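How much of the new ring bond exists at the transition state of `c1ccc([C:9]#[N+:8][N-:5][C:4](c2ccoc2)=[CH2:1])cc1>>c1ccc([C:9]2=[N:8][N:5]=[C:4](c3ccoc3)[CH2:1]2)cc1`?

The left side is an open chain. A phenyl ring sits on C9, and C9 is triply bonded to N8, which bears the formal positive charge. N8 is joined to N5, which bears the formal negative charge, and N5 is joined to C4. C4 carries a furan ring and a double bond to the methylene carbon C1. The product on the right holds a five-membered ring with two adjacent nitrogens, and its formal charges are gone. The step drawn here, read from left to right, is a 1,5-electrocyclisation of an N-vinyl nitrile imine.

The drawings demand one new bond: C9-C1 forms. Around it, C9-N8 drops to a double bond, N5-C4 rises to a double bond, and C4-C1 drops to a single bond. The phenyl and furan rings stand on C9 and C4, two of the atoms involved. How long is the new bond at the transition state? Do the three neighbouring bonds shift in the same measure? Does charge move at either end of the new bond?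

Charges are IAO charges and bond orders are Wiberg bond orders in the IAO basis, at B3LYP-D3(BJ)/def2-SVP. The optimised structure has C9-C1 measuring 2.42 Å at the transition state, against C9-C1 measuring 1.51 Å at the product end of the path. The transition state carries a C9-C1 bond order of 0.31 at the transition state. C9-C1 has covered 26% of the way to its product bond order. The neighbouring bonds appear as an N5-C4 bond order of 1.26, a C9-N8 bond order of 1.98 and a C4-C1 bond order of 1.51. The path has C9 with a charge of 0.05 e at the reactant end of the path and C9 with a charge of 0.05 e at the transition state. The other end of the new bond shows C1 with a charge of -0.38 e at the reactant end of the path and C1 with a charge of -0.38 e at the transition state.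

Where between the two ends of the path does this structure lie? This is an early transition state. As for the course of the change, along the path the bonds change in one stage.

How high is the climb? The level is ωB97M-V/def2-TZVP//B3LYP-D3(BJ)/def2-SVP in the gas phase and the energies are given in electronic energy, unless something else is named; a barrier is counted from the reactant at its lowest located minimum. In the calculation, keeping the structures of the saddle point and of the minima on both sides as B3LYP-D3(BJ)/def2-SVP gave them, the barrier in electronic energy above the reactant at its lowest located minimum in the gas phase is 16.5 kcal/mol at B3LYP-D3(BJ)/def2-SVP, 13.5 kcal/mol at B3LYP-D3(BJ)/6-31G(d), 18.2 kcal/mol at M06-2X/def2-TZVP, 15.3 kcal/mol at PBE0-D3(BJ)/def2-TZVP and 13.3 kcal/mol at ωB97M-V/def2-TZVP.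

What does a surrounding continuum do to that barrier? Going from the gas phase to the SMD (solvation model based on density) continuum model of acetonitrile at B3LYP-D3(BJ)/def2-SVP, in electronic energy, moves the barrier, counted from the reactant at its lowest located minimum, by 0.1 kcal/mol, which counts as about the same. Likewise, going from the gas phase to the SMD (solvation model based on density) continuum model of toluene at B3LYP-D3(BJ)/def2-SVP, in electronic energy, moves the barrier, counted from the reactant at its lowest located minimum, by 0.4 kcal/mol, which counts as about the same.

Where does the step end? The calculation places the two sides at a reaction energy of -52.0 kcal/mol in electronic energy between the separate, relaxed molecules of the two sides at ωB97M-V/def2-TZVP//B3LYP-D3(BJ)/def2-SVP in the gas phase.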